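Read from the structures as drawn, the reactant `[CH3:6][CH2:5][NH:2]C(C)CO` is a secondary amine. Its nitrogen N2 carries one hydrogen and two carbon groups. One of them is an ethyl group, made up of the methylene carbon C5 and the methyl carbon C6. The other is a branched carbon that holds a methyl group and a hydroxymethyl group. H5 is one of the two hydrogens on C5. The hydroxyl group and the branched carbon are drawn alike on both sides of the equation, and every change lies in the ethyl arm.

The labelled reaction is `CC(CO)[NH:2][CH2:5][CH3:6]>>[H]/[C-:5]=[NH+:2]/C(C)CO.[CH4:6]`. The products are methane, `[CH4:6]`, and the fragment `[H]/[C-:5]=[NH+:2]/C(C)CO`. In that fragment C5 keeps a single hydrogen and is drawn with a formal negative charge, beside a formal positive charge on N2. Three bonds change as drawn. C5-C6 breaks. C5-H5 breaks. C6-H5 forms. The hydrogen thus passes from C5 to the neighbouring methyl carbon while that carbon departs, and both leave as methane. At the saddle point the reacting atoms C5, C6 and H5 form a ring of three atoms.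

The saddle point and the minima on both sides of it were optimised at B3LYP-D3(BJ)/def2-SVP, and every other level enters as a single point on those geometries. Two questions are open for this case. How high is the barrier for removing methane from one carbon atom in this way? How much does that number move when the level is changed while the geometries are kept?

A convention is needed at this point: energies are given in electronic energy at B3LYP-D3(BJ)/def2-SVP in the gas phase, unless something else is named, and a barrier is counted from the minimum at the reactant end of the path. At the level of the geometries themselves the calculation gives a barrier of 76.3 kcal/mol in electronic energy above the minimum at the reactant end of the path at B3LYP-D3(BJ)/def2-SVP in the gas phase. The same functional with the dispersion term left out comes next, and the calculation gives a barrier of 75.9 kcal/mol in electronic energy above the minimum at the reactant end of the path at B3LYP/def2-SVP//B3LYP-D3(BJ)/def2-SVP in the gas phase. For the second functional the calculation gives a barrier of 82.8 kcal/mol in electronic energy above the minimum at the reactant end of the path at M06-2X/def2-TZVP//B3LYP-D3(BJ)/def2-SVP in the gas phase. For the third functional the calculation gives a barrier of 82.1 kcal/mol in electronic energy above the minimum at the reactant end of the path at ωB97M-V/def2-TZVP//B3LYP-D3(BJ)/def2-SVP in the gas phase.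

The reaction energies are taken in the same order of levels. The calculation gives a reaction energy of 50.9 kcal/mol in electronic energy between the minima at the two ends of the path at B3LYP-D3(BJ)/def2-SVP in the gas phase. With the dispersion term left out it gives a reaction energy of 49.3 kcal/mol in electronic energy between the minima at the two ends of the path at B3LYP/def2-SVP//B3LYP-D3(BJ)/def2-SVP in the gas phase. The second functional yields a reaction energy of 50.9 kcal/mol in electronic energy between the minima at the two ends of the path at M06-2X/def2-TZVP//B3LYP-D3(BJ)/def2-SVP in the gas phase. The third functional yields a reaction energy of 49.4 kcal/mol in electronic energy between the minima at the two ends of the path at ωB97M-V/def2-TZVP//B3LYP-D3(BJ)/def2-SVP in the gas phase.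

What remains is the shift of the barrier against the level of the geometries. As for the dispersion term, at B3LYP-D3(BJ)/def2-SVP, in electronic energy, the D3(BJ) dispersion term moves the barrier, counted from the minimum at the reactant end of the path, by 0.4 kcal/mol, which counts as about the same. For the second functional the calculation shows that going from B3LYP-D3(BJ)/def2-SVP to M06-2X/def2-TZVP//B3LYP-D3(BJ)/def2-SVP, in electronic energy in the gas phase, raises the barrier, counted from the minimum at the reactant end of the path, by 6.5 kcal/mol. For the third functional it shows that going from B3LYP-D3(BJ)/def2-SVP to ωB97M-V/def2-TZVP//B3LYP-D3(BJ)/def2-SVP, in electronic energy in the gas phase, raises the barrier, counted from the minimum at the reactant end of the path, by 5.8 kcal/mol.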